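Start with the drawing: `N#Cc1cccc([N+:7]#[C-:10])c1.Cl[c:2]1[n:3][n:11][c:1](Cl)[n:9][n:5]1>>N#Cc1cccc([N:7]=[C:10]2[C@:2]3(Cl)[N:3]=[N:11][C@@:1]2(Cl)[N:9]=[N:5]3)c1`. On the tetrazine, C1 and C2 each carry a chlorine. N9 and N11 flank C1, while N3 and N5 flank C2. C10 is the terminal carbon of the isocyanide, and its one neighbour is N7, which sits on a benzene ring with a cyano group meta to it.

Which bonds must change? C10-C2 and C10-C1 form, so C10 becomes bonded to both ring carbons. No bond is drawn as breaking. N5-N9 and N11-N3 each rise to a double bond, and C10 ends doubly bonded to N7. As drawn, from left to right, this step is a [4+1] cycloaddition of an isocyanide to a 1,2,4,5-tetrazine.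

What could be guessed from this alone? From the structures one would expect C10 to act as nucleophile toward C1 and C2 and as electrophile toward the ring in one motion. The forecaster thought the chlorines would make these two carbons the natural sites of attack. The electron-poor ring should temper the barrier, and the cage developing at the transition state should raise it. The forecaster reasoned that two new sigma bonds would replace a weakly stabilised ring and a high-energy divalent carbon. The step should end clearly downhill, with the cage eating back part of that gain.

How high, then, is the saddle point? Before a number can mean anything, its terms must be fixed: energies are given in electronic energy at ωB97M-V/def2-TZVP//B3LYP-D3(BJ)/def2-SVP in the gas phase and a barrier is counted from the separated molecules, unless something else is named. For this saddle point the calculation yields a barrier that comes to 15.5 kcal/mol above the separated molecules, in electronic energy at ωB97M-V/def2-TZVP//B3LYP-D3(BJ)/def2-SVP in the gas phase. The blind forecast of 18.0 kcal/mol for the barrier in electronic energy above the separated molecules at ωB97M-V/def2-TZVP//B3LYP-D3(BJ)/def2-SVP in the gas phase was 2.5 kcal/mol too high.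

But what if the count starts from the complex that the partners form? The same saddle point then stands at a barrier that comes to 20.5 kcal/mol above the complex of the two partners, in electronic energy at ωB97M-V/def2-TZVP//B3LYP-D3(BJ)/def2-SVP in the gas phase. How far apart do the two zeros lie? Counted from the complex of the two partners the barrier in electronic energy at B3LYP-D3(BJ)/def2-SVP in the gas phase is 6.5 kcal/mol higher than counted from the separated molecules. One caution: in a basis of this size each partner borrows the other's basis functions once the two are close, which lowers the complex and the transition state by a few kcal/mol against the separated molecules (basis-set superposition).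

Does the barrier stay put when the method is swapped? On the geometries optimised at B3LYP-D3(BJ)/def2-SVP, the saddle point's and those of the minima on both sides, the barrier in electronic energy above the separated molecules in the gas phase comes to 11.7 kcal/mol at B3LYP-D3(BJ)/def2-SVP, 8.8 kcal/mol at PBE0-D3(BJ)/def2-TZVP, 13.9 kcal/mol at ωB97X-D/def2-SVP and 15.5 kcal/mol at ωB97M-V/def2-TZVP. What does each departure from the geometry's own method amount to? In electronic energy in the gas phase, the change from B3LYP-D3(BJ)/def2-SVP to PBE0-D3(BJ)/def2-TZVP//B3LYP-D3(BJ)/def2-SVP lowers the barrier, counted from the separated molecules, by 2.9 kcal/mol. In electronic energy in the gas phase, the change from B3LYP-D3(BJ)/def2-SVP to ωB97X-D/def2-SVP//B3LYP-D3(BJ)/def2-SVP raises the barrier, counted from the separated molecules, by 2.2 kcal/mol.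

Where does the step lead? The calculation finds a reaction energy that comes to -6.5 kcal/mol between the separate, relaxed molecules of the two sides, in electronic energy at ωB97M-V/def2-TZVP//B3LYP-D3(BJ)/def2-SVP in the gas phase. The blind forecast of -22.0 kcal/mol for the reaction energy in electronic energy between the separate, relaxed molecules of the two sides at ωB97M-V/def2-TZVP//B3LYP-D3(BJ)/def2-SVP in the gas phase was 15.5 kcal/mol too low. The path shows a reaction energy that comes to -1.5 kcal/mol between the minima at the two ends of the path, in electronic energy at ωB97M-V/def2-TZVP//B3LYP-D3(BJ)/def2-SVP in the gas phase. The geometry's own method has a reaction energy that comes to 0.9 kcal/mol between the minima at the two ends of the path, in electronic energy at B3LYP-D3(BJ)/def2-SVP in the gas phase.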